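What could the forecaster see, and what was hidden from it? It saw two drawn molecules, the product, and the list of bonds that change; it saw no energy, no length and no bond order. The structures come first: partner A is `N#C[C:4]#[N+:3][O-:6]`, which bears N3, C4 and O6, and partner B is `N#C[C:9]1=[CH:2]CCC1=O`, which bears C2 and C9. Partner A is a short chain in which a cyano group sits on C4, C4 is drawn with a triple bond to N3, and N3 carries O6. Partner B is a five-membered ring ketone whose ring double bond joins C9 and C2; C9 bears a cyano group and stands next to the carbonyl carbon, while C2 bears a hydrogen. In the product C4-C9 is a new bond and O6-C2 is a new bond, so a second five-membered ring is fused onto the ketone ring, and C9 ends up with four carbon neighbours.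

From this the forecaster reasoned that both molecules are electron-poor. It reasoned that the controlling orbital interaction would therefore be weak, and that the step should run somewhat slower than the same addition onto a simple alkene. On the geometry, the forecaster argued that additions of this kind should have the carbon-carbon bond running ahead of the carbon-oxygen bond. It expected C4-C9 to be clearly the shorter of the two forming bonds at the transition state. On the position of the transition state, the forecaster thought that forming bonds still long would go with an alkene only partly pyramidalized and a chain still nearly linear. It guessed a central position.

What has to be known first is the geometry of the saddle point itself. There the reacting atoms form a ring of five atoms, and the optimised structure has a C4-C9 distance of 2.23 Å at the transition state. On that bond, the forecast of 2.15 Å for C4-C9 is 0.08 Å shorter than the calculated value and counts as a hit. The other closing contact is the next thing to ask about, and the same structure shows an O6-C2 distance of 2.15 Å. The forecast of 2.45 Å for O6-C2 is 0.30 Å longer than the calculated value. The guess that C4-C9 would be clearly the shorter forming bond does not hold: it is the longer one.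

Lengths alone do not say how much bonding is present, and for that a definition is needed: by bond order is meant the Wiberg bond order in the IAO basis, by charge the IAO charge, at B3LYP-D3(BJ)/def2-SVP. With this in hand, the bond order of C4-C9 at the transition state, 0.27, and that of O6-C2, 0.29, are about the same. How far is that on the way to the product? On the carbon-carbon side C4-C9 has covered 29% of the way to its product bond order at the transition state, and on the oxygen side O6-C2 has covered 32% of the way to its product bond order. Does the path hide a second event? In the calculation the path runs in one stage, with a synchronicity of 0.95 at the transition state. As to where the saddle point lies on that path, the blind forecast that the transition state would be central does not hold: this is an early transition state.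

What does it cost to get there? An energy means nothing until its convention is fixed: energies are given in free energy (low modes after Grimme, 1 atm) at ωB97M-V/def2-TZVP//B3LYP-D3(BJ)/def2-SVP in the gas phase, unless something else is named, and a barrier is counted from the complex of the two partners. A split of the electronic energy tells where the cost is paid, and the 22.8 kcal/mol of electronic energy to distort partner A, the 6.1 kcal/mol of electronic energy to distort partner B and the electronic interaction energy of -16.7 kcal/mol between them add up to the barrier of 12.2 kcal/mol in electronic energy above the separated molecules at B3LYP-D3(BJ)/def2-SVP in the gas phase. Beyond the saddle point the ring closure comes with a -29.8 kcal/mol reaction energy in free energy (low modes after Grimme, 1 atm) between the minima at the two ends of the path at ωB97M-V/def2-TZVP//B3LYP-D3(BJ)/def2-SVP in the gas phase. The remaining question is the height of the climb, and the computed path has a 22.2 kcal/mol barrier in free energy (low modes after Grimme, 1 atm) above the complex of the two partners at ωB97M-V/def2-TZVP//B3LYP-D3(BJ)/def2-SVP in the gas phase. Against this number, the blind forecast of 17.0 kcal/mol for the barrier in free energy (low modes after Grimme, 1 atm) above the complex of the two partners at ωB97M-V/def2-TZVP//B3LYP-D3(BJ)/def2-SVP in the gas phase lies 5.2 kcal/mol under the calculated value.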